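Exam question: for the step `N#C[C@@H:4]1[C:6](=O)[CH:1]=[C:3]1c1ncco1>>N#C/[CH:4]=[C:3](\c1ncco1)[CH:1]=[C:6]=O`, which bonds have to be made and broken, and what does the calculation give for its barrier and for a next step of its class? The step drawn here, read from left to right, is an electrocyclic ring opening of a cyclobutenone to a vinylketene.

C6-C4 is the one bond that has to be broken, and the drawing makes no bond between atoms that were apart. In the reactant `N#C[C@@H:4]1[C:6](=O)[CH:1]=[C:3]1c1ncco1`, that bond belongs to a four-membered ring of C4, C6, C1 and C3. C6 is the carbonyl carbon, and C1 and C3 carry the ring double bond. C1 bears one hydrogen, C3 bears the oxazole ring through the carbon between its nitrogen and oxygen, and C4 is a stereocentre with a cyano group and one hydrogen. In the product `N#C/[CH:4]=[C:3](/[CH:1]=[C:6]=O)c1ncco1`, C6-C1 rises to a double bond, which makes C6 the ketene carbon, with double bonds to C1 and to oxygen. C3-C4 rises to a double bond, with the cyano group at its C4 end and the oxazole ring at its C3 end. C1-C3 drops to a single bond, and the chain is open.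

The geometries come from B3LYP-D3(BJ)/def2-SVP; the barriers, electronic energies in the gas phase, count from the minimum at the reactant end of the path. -1.3 kcal/mol: by so much this step's barrier moves from B3LYP-D3(BJ)/def2-SVP, 17.4 kcal/mol, to B3LYP-D3(BJ)/def2-TZVP, 16.1 kcal/mol. Over 96 steps of the class, computed alike, that change has a median of -1.4 kcal/mol; its middle eight tenths run from -1.9 kcal/mol to -1.1 kcal/mol: this step lies inside that span. The barrier at B3LYP-D3(BJ)/def2-TZVP of a next step computed alike is estimated by its barrier at B3LYP-D3(BJ)/def2-SVP with the class's median added, give or take 0.5 kcal/mol: of the steps counted, eight of ten or more bear that out. Taken as it is, this step's barrier at B3LYP-D3(BJ)/def2-SVP misses the one at B3LYP-D3(BJ)/def2-TZVP by 1.3 kcal/mol; the sum with the median, 16.0 kcal/mol, is 0.1 kcal/mol off, within the allowance. This step belongs to the 96 steps counted.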